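What could the forecaster see? The structures, the bonds that change, the level and the medium. What could it not see? Any number from the calculation. I start from the same place, with the drawing.

Here is the step: `C[B-:7](C)([CH2:1][CH:3]=[CH2:6])[N+:5](C(F)F)=[CH2:8]>>C[B:7](C)[N:5](C(F)F)[CH2:8][CH2:6][CH:3]=[CH2:1]`.

The step drawn here, read from left to right, is a transfer of the allyl group from boron to the imine carbon within the adduct of an allylborane with an imine, over a ring of six, giving an aminoborane.

I read the left side. B7 holds two methyl groups, N5 and the allyl chain through C1. B7 carries the formal negative charge. N5 carries the formal positive charge, and it also holds the difluoromethyl group and the double bond to C8. Now the right side. Neither B7 nor N5 carries a formal charge there. C8 is bonded to C6, and the chain ends in a double bond between C3 and C1.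

I count the reacting atoms: B7, C1, C3, C6, C8, N5. They form a ring of six. I write down the changes one at a time. C6-C8 forms. C1-B7 breaks. C3-C1 rises to a double bond. C6-C3 drops to a single bond. N5-C8 drops to a single bond. That settles the drawing, and I commit to it.

Now the forecaster's turn. The forecaster reasoned that the step would run strongly downhill. The forecaster argued that the charge separation would vanish. The forecaster argued that a weak boron-carbon bond would give way to a carbon-carbon bond. The boron-nitrogen bond should gain multiple-bond character. Such a step should have an early transition state. C1-B7 should be stretched only modestly, and C6-C8 should still be long. The forecaster guessed a length for each of these two bonds.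

For the height of the barrier, two considerations would count. The forecaster thought the difluoromethyl group on N5 would make C8 more electrophilic. That should favour attack by C6 and should keep the barrier low. The forecaster judged that a boat arrangement of the ring would carry a penalty, and that the penalty would be moderate. The forecaster guessed one figure for the barrier from these considerations.

Now I turn to the computed path, and I take one question at a time. What kind of path is it? The path has a single stage, and its saddle point carries a single imaginary frequency of 299i cm-1.

I take the breaking bond next. The path starts with C1-B7 measuring 1.67 Å at the reactant end of the path. Next comes C1-B7 measuring 1.85 Å at the transition state. The forecast of 1.98 Å for C1-B7 is 0.13 Å longer than the calculated value and counts as a hit.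

For the forming bond I look from the other end. The calculation has C6-C8 measuring 1.54 Å at the product end of the path. Then comes C6-C8 measuring 2.30 Å at the transition state. The forecast of 2.35 Å for C6-C8 is 0.05 Å longer than the calculated value and counts as a hit.

Lengths are one measure, and bond orders are another. Here by bond order is meant the Wiberg bond order in the IAO basis, by charge the IAO charge, at B3LYP-D3(BJ)/def2-SVP. The pair drawn as forming and breaking shows a bond order of 0.32 for C6-C8 at the transition state and a bond order of 0.63 for C1-B7. Around the ring I read a bond order of 1.26 for C3-C1, a bond order of 1.57 for C6-C3 and a bond order of 1.46 for N5-C8. The link between boron and nitrogen has a bond order of 0.87 for B7-N5.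

How far along is each bond? C6-C8 stands at 30% of its change in bond order. C1-B7 stands at 26% of its change in bond order. On average the two forming and breaking bonds stand at 28% of their change in bond order. A further measure gives a synchronicity of 0.92 at the transition state.

What of the motion across the top? C6-C8 makes up 76% of the stretching of the two forming and breaking bonds in the imaginary mode, and C1-B7 makes up 24% of the stretching of the two forming and breaking bonds in the imaginary mode. On the position of the saddle point along the path, the blind forecast that the transition state would be early holds: the transition state is early.

Energies come next, and unless something else is named, an energy here is a free energy (low modes after Grimme, 1 atm) at M06-2X/def2-TZVP on geometries from B3LYP-D3(BJ)/def2-SVP in the gas phase, and a barrier is counted from the reactant at its lowest located minimum. For the whole step I have a reaction energy in free energy (low modes after Grimme, 1 atm) between the separate, relaxed molecules of the two sides at M06-2X/def2-TZVP//B3LYP-D3(BJ)/def2-SVP in the gas phase that comes to -37.9 kcal/mol.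

What does a surrounding medium do to the climb? Going from the gas phase to the SMD (solvation model based on density) continuum model of toluene at B3LYP-D3(BJ)/def2-SVP, in electronic energy, moves the barrier, counted from the reactant at its lowest located minimum, by 0.7 kcal/mol, which counts as about the same. Going from the gas phase to the SMD (solvation model based on density) continuum model of acetonitrile at B3LYP-D3(BJ)/def2-SVP, in electronic energy, raises the barrier, counted from the reactant at its lowest located minimum, by 1.7 kcal/mol.

Now I go back to the gas phase and ask how high the barrier stands across the levels. Keeping the structures of the saddle point and of the minima on both sides as B3LYP-D3(BJ)/def2-SVP gave them, the barrier in free energy (low modes after Grimme, 1 atm) above the reactant at its lowest located minimum in the gas phase is 5.2 kcal/mol at B3LYP-D3(BJ)/def2-SVP, 7.0 kcal/mol at B3LYP/6-31G(d), 8.0 kcal/mol at M06-2X/6-311+G(d,p), 7.3 kcal/mol at M06-2X/6-31G(d) and 8.5 kcal/mol at M06-2X/def2-TZVP. The blind forecast of 16.0 kcal/mol for the barrier in free energy (low modes after Grimme, 1 atm) above the reactant at its lowest located minimum at M06-2X/def2-TZVP//B3LYP-D3(BJ)/def2-SVP in the gas phase lies 7.5 kcal/mol over the calculated value.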